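The bonds to be made and broken can be read off `C[C:8](=[O:6])[N:4](C1CCCC1)[SiH3:3]>>C/[C:8]([O:6][SiH3:3])=[N:4]\C1CCCC1`: Si3-O6 is the new bond and Si3-N4 is lost. As drawn, from left to right, this step is a 1,3-shift of a silyl group from nitrogen to oxygen. In the reactant, Si3 is bonded to N4, which also carries a cyclopentyl ring and is joined to C8; C8 bears a methyl group and a double bond to O6. In the product, Si3 is bonded to O6. N4-C8 rises to a double bond. C8-O6 drops to a single bond.

What has to be known before a barrier for this step can be trusted as a number at all? To begin with, where the structures come from. The saddle point and the minima on both sides were optimised at B3LYP-D3(BJ)/def2-SVP. Every other level named here is a single point on those same structures. That leaves several questions open. How high does the saddle point stand above the reactant at each level? How far apart are the numbers from one level to another? Which way does each shift go? And what separates the two ends of the step?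

What follows is electronic energy at B3LYP-D3(BJ)/def2-SVP in the gas phase wherever nothing else is named, with each barrier counted from the reactant at its lowest located minimum.

The shifts come first, and a careful reader takes them one level at a time. Begin with the level that keeps the basis set of the geometry's own level. Set against B3LYP-D3(BJ)/def2-SVP, PBE0-D3(BJ)/def2-SVP//B3LYP-D3(BJ)/def2-SVP lowers the barrier, counted from the reactant at its lowest located minimum, by 1.4 kcal/mol, both in electronic energy in the gas phase. Two levels remain, and both use another basis set. What does the first of them do? Set against B3LYP-D3(BJ)/def2-SVP, M06-2X/6-311+G(d,p)//B3LYP-D3(BJ)/def2-SVP moves the barrier, counted from the reactant at its lowest located minimum, by 0.8 kcal/mol, which counts as about the same, both in electronic energy in the gas phase. And the second, on the same basis set? Set against B3LYP-D3(BJ)/def2-SVP, ωB97X-D/6-311+G(d,p)//B3LYP-D3(BJ)/def2-SVP moves the barrier, counted from the reactant at its lowest located minimum, by 0.9 kcal/mol, which counts as about the same, both in electronic energy in the gas phase.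

A shift still leaves open the height itself, so the barriers have to be asked for one by one, in the same order. At the geometry's own level, the step has a barrier above the reactant at its lowest located minimum, in electronic energy at B3LYP-D3(BJ)/def2-SVP in the gas phase that comes to 12.3 kcal/mol. The first single point brings a barrier above the reactant at its lowest located minimum, in electronic energy at PBE0-D3(BJ)/def2-SVP//B3LYP-D3(BJ)/def2-SVP in the gas phase that comes to 10.9 kcal/mol. Next comes a barrier above the reactant at its lowest located minimum, in electronic energy at M06-2X/6-311+G(d,p)//B3LYP-D3(BJ)/def2-SVP in the gas phase that comes to 13.1 kcal/mol. The remaining level gives a barrier above the reactant at its lowest located minimum, in electronic energy at ωB97X-D/6-311+G(d,p)//B3LYP-D3(BJ)/def2-SVP in the gas phase that comes to 13.2 kcal/mol.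

One question is left: what lies between the two ends of the step, level by level? The calculation finds a 3.9 kcal/mol reaction energy between the reactant and the product, each at its lowest located minimum, in electronic energy at B3LYP-D3(BJ)/def2-SVP in the gas phase. The first single point brings a 5.0 kcal/mol reaction energy between the reactant and the product, each at its lowest located minimum, in electronic energy at PBE0-D3(BJ)/def2-SVP//B3LYP-D3(BJ)/def2-SVP in the gas phase. Next comes a 3.5 kcal/mol reaction energy between the reactant and the product, each at its lowest located minimum, in electronic energy at M06-2X/6-311+G(d,p)//B3LYP-D3(BJ)/def2-SVP in the gas phase. The remaining level gives a 5.7 kcal/mol reaction energy between the reactant and the product, each at its lowest located minimum, in electronic energy at ωB97X-D/6-311+G(d,p)//B3LYP-D3(BJ)/def2-SVP in the gas phase.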